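Which bonds have to be made and broken between the labelled atoms here? Look at the reaction as drawn: `c1cc([N+:1]([CH-:2][CH:9]=[CH2:5])=[CH2:3])co1>>c1cc([N:1]2[CH:2]=[CH:9][CH2:5][CH2:3]2)co1`. As drawn, from left to right, this step is a 1,5-electrocyclisation of a C-vinyl azomethine ylide.

You can read the answer off the labels. One bond has to be made, C3-C5, between two carbons that share no bond in the reactant. Is any bond broken outright? No: every pair of atoms bonded in the reactant is still bonded in the product. Three bonds change their drawn order. C2-C9 rises to a double bond, N1-C3 drops to a single bond, and C9-C5 drops to a single bond.

Now walk along the reactant with me. What does N1 carry? It has three neighbours: C3 through a double bond, C2 through a single bond, and a furan ring, attached through a ring carbon that is not bonded to the ring oxygen. N1 bears a formal positive charge. C2 bears the formal negative charge, one hydrogen and the link to C9. C9 bears one hydrogen, and C5, at the end of the vinyl group, bears two. C3 is a methylene end as well, with two hydrogens. You have an open chain of five atoms, C3, N1, C2, C9 and C5, with no further substituent on any of its carbons. The furan ring stands outside these changes.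

What is new in the product? A five-membered ring closed by C3-C5, with its double bond at C2-C9; the formal charges are gone, and N1 is a neutral ring nitrogen bearing the furan ring.

Gas phase, electronic energies, barriers from the reactant at its lowest located minimum; the geometries come from B3LYP-D3(BJ)/def2-SVP. The barrier of this step: 9.8 kcal/mol at B3LYP/def2-SVP; 8.8 kcal/mol at B3LYP-D3(BJ)/def2-SVP; the move, -1.0 kcal/mol. For that change the class's median is -0.5 kcal/mol over 93 steps computed alike; eight of ten lie between -1.0 kcal/mol and +0.1 kcal/mol; this step lies at the lower edge of that span. A small median move, -0.5 kcal/mol: what counts on a next step of this class computed alike is the allowance, 0.6 kcal/mol around the barrier at B3LYP/def2-SVP with the median added: it held in eight of ten or more of these steps. For this step too the sum came within the allowance: 9.3 kcal/mol, 0.5 kcal/mol from its barrier at B3LYP-D3(BJ)/def2-SVP; without the median added the miss is 1.0 kcal/mol; this step is itself among the 93 steps counted.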